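The bonds at stake in `[CH:1]#[N+:7][CH2-:6].C[C:8](C)=[CH:5]C=O>>C[C:8]1(C)[CH2:6][N:7]=[CH:1][C@H:5]1C=O` are C1-C5 and C6-C8, which form, and C5-C8, which drops to a single bond; no bond breaks outright in this case. One reactant, `[CH:1]#[N+:7][CH2-:6]`, is a chain of three heavy atoms. C1 carries one hydrogen and a triple bond to N7, N7 bears a formal positive charge, and C6, a methylene end, bears a formal negative charge. The two formal charges cancel, so this partner is neutral overall. The other reactant, `C[C:8](C)=[CH:5]C=O`, has a carbon-carbon double bond between C5 and C8. C8 carries two methyl groups, and C5 carries one hydrogen and the aldehyde group. The atoms of that aldehyde group bear no labels, and none of its bonds stands among those that change.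

The two ends of the chain are the atoms that have to reach the double bond. The reaction as drawn takes the pairing in which C1 meets C5, the carbon with the aldehyde group, and C6 meets C8, the carbon with the two methyl groups. Both new bonds belong to the same step. The product, `C[C:8]1(C)[CH2:6][N:7]=[CH:1][C@H:5]1C=O`, holds a five-membered ring that runs from C1 through N7, C6, C8 and C5 and back to C1. In this ring N7 is joined to C1 by a double bond and to C6 by a single bond, and the formal charges of the reactant are gone as drawn. C8 keeps both methyl groups and has no hydrogen, while C5 keeps its hydrogen and the aldehyde group and is a stereocentre as drawn. The transition state of this step has the aldehyde carbonyl group s-cis to the reacting C5-C8 double bond.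

How high is the barrier of this step? Each number in a solvent rests on single points at the gas-phase geometries, in electronic energy at B3LYP-D3(BJ)/def2-SVP, and is set against the gas phase; the barrier is counted from the complex of the two partners; up to 0.5 kcal/mol counts as about the same. For this step the calculation finds a barrier of 9.1 kcal/mol in the gas phase. For acetonitrile, the conductor-like model lowers the barrier by 1.0 kcal/mol; SMD lowers it by 0.4 kcal/mol: the second counts as about the same as in the gas phase. For toluene, the conductor-like model lowers the barrier by 0.5 kcal/mol; SMD lowers it by 0.2 kcal/mol: both count as about the same as in the gas phase. Between the two solvents in the conductor-like model the barrier differs by 0.5 kcal/mol, which counts as about the same. The charges are IAO charges. The labelled atoms are the three chain atoms C1, N7 and C6 and the two alkene carbons C5 and C8; C1-C5 and C6-C8 form at them and C5-C8 drops to a single bond. At the transition state the labelled atoms bear 0.24 e less charge, signs aside, than at the reactant end of the path. Take 100 steps computed alike whose labelled atoms bear over 0.10 e less charge, signs aside, at the transition state: acetonitrile in the conductor-like model lowers the barrier in 31 of them, leaves it about the same in 35 and raises it in 34; this step is among the 31 with the lower barrier; in SMD acetonitrile leaves this step's barrier about the same.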